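In `C[C:9](=[O:6])[C:2](c1ccncc1)=[C:3]=[O:5].C[C:4]#[CH:10]>>C[c:9]1[o:6][cH:10][c:4](C)[c:3](=[O:5])[c:2]1-c1ccncc1`, two bonds have to be made, O6-C10 and C3-C4, none has to be broken outright, and four further bonds change their order as drawn. As drawn, from left to right, this step is a [4+2] cycloaddition of an alpha-oxoketene with an alkyne to a 4H-pyran-4-one. The alpha-oxoketene `C[C:9](=[O:6])[C:2](c1ccncc1)=[C:3]=[O:5]` holds a cumulated chain in which C2 is double-bonded to C3 and C3 is double-bonded to O5. C2 also bears a pyridine ring, attached through the ring carbon opposite the ring nitrogen, and the acetyl carbon C9, which carries a methyl group and is double-bonded to O6. The chain O6, C9, C2, C3 is the four-atom part of this molecule that enters the new ring. The alkyne `C[C:4]#[CH:10]` is propyne: C4 bears a methyl group, C10 bears a hydrogen atom, and the two carbons are joined by a triple bond. The terminal carbon C10 becomes bound to O6, and the internal carbon C4 becomes bound to the ketene carbon C3. In the same step C9-C2 rises to a double bond, O6-C9 drops to a single bond, C2-C3 drops to a single bond, and the triple bond C10-C4 becomes a double bond. No bond of the pyridine ring stands among those that change. The product `C[c:9]1[o:6][cH:10][c:4](C)[c:3](=[O:5])[c:2]1-c1ccncc1` contains a new six-membered ring with O6 as its one ring oxygen. In that ring C3 bears O5 as a carbonyl oxygen, C2 bears the pyridine ring, C9 and C4 bear a methyl group each, and C10 keeps its hydrogen atom. Gas phase, electronic energies, barriers from the separated molecules; the geometries come from B3LYP-D3(BJ)/def2-SVP. Between B3LYP/def2-SVP and B3LYP-D3(BJ)/def2-SVP this step's barrier moves by -7.0 kcal/mol: from 25.4 kcal/mol to 18.4 kcal/mol. Over 127 steps of the class, computed alike, that change has a median of -6.0 kcal/mol; its middle eight tenths run from -6.9 kcal/mol to -5.2 kcal/mol: this step lies under the lower end of that span. A next step of this class computed alike: its barrier at B3LYP/def2-SVP plus the class's median, give or take 0.9 kcal/mol, is what to expect at B3LYP-D3(BJ)/def2-SVP: it held in eight of ten or more of these steps. This step's own sum, 19.4 kcal/mol, misses its barrier at B3LYP-D3(BJ)/def2-SVP by 1.0 kcal/mol: more than the allowance; with nothing added the two barriers lie 7.0 kcal/mol apart; this step is itself among the 127 steps counted.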